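`[CuH:4]<-1(<-[C:1]2N(C(C)=C(N2C)C)C)<-[CH:5](=[CH2:3]1)CN1[C@H](C2=NCCN2)CN(CC=C)CC1`

On both sides of this step Cu4 stays bonded to C1 and to C5, C5-C3 stays intact, and the nitrogen ring on the side chain keeps its allyl group and its cyclic amidine. The whole change takes place at the copper and the alkene that it holds, and it reads as follows: `[CuH:4]<-1(<-[C:1]2N(C(C)=C(N2C)C)C)<-[CH:5](=[CH2:3]1)CN1[C@H](C2=NCCN2)CN(CC=C)CC1>>[Cu:4]([C@H:5]([CH3:3])CN1[C@@H](CN(CC=C)CC1)C1=NCCN1)<-[C:1]1N(C(C)=C(C)N1C)C`. The step is the shift of a hydride from copper to the end carbon of a bound alkene. The ligands of Cu4 at the start include a tetramethyl imidazolylidene carbene. Besides this carbene, Cu4 carries H4 and holds the alkene C5-C3 side-on, with C3 as its terminal carbon and C5 as the carbon bearing the side chain. As drawn, C3-H4 forms while Cu4-H4 and Cu4-C3 break. In the final form C3 is a methyl group, and Cu4 carries C5 as an alkyl group alongside the carbene.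

The drawing leaves some questions open. Which end of the alkene receives H4? The drawing fixed the direction of addition, the calculation did not find it, and the direction with Cu4 on C3 is not part of this account. Was the allyl group, a second alkene in the same molecule, put to the test? No other reactive group of the molecule was tested. Which spin state does the complex carry? All three points were computed with paired spins, as a singlet. OrbMol v2 (a neural network potential) yielded geometries and energies; OrbMol v2 was fitted to ωB97M-V/def2-TZVPD, and a small network trained at that level on similar steps corrected geometries and energies alike.

Now the shape along the path, beginning with the moving hydrogen. C3-H4 is 1.56 Å at the top of the barrier and 1.09 Å in the final form. Cu4-H4 runs from 1.57 Å in the starting form to 1.62 Å at the top of the barrier. The terminal carbon comes next. Cu4-C3 goes from 2.01 Å through 2.02 Å at the top of the barrier to 3.01 Å. The alkene unit changes as well. In the starting form C5-C3 is 1.39 Å, at the top of the barrier 1.45 Å, in the final form 1.53 Å. The bonds that stay on the metal complete the picture: Cu4-C1 is 1.92 Å at the top of the barrier and 1.93 Å in the final form, and Cu4-C5 is 1.95 Å in the final form.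

The energies come last. The scale is gas-phase electronic energy, from the starting minimum. The path begins with a climb of 15.3 kcal/mol to the saddle point. A single starting conformer stands behind the barrier. Counted from the start, the final form is 17.9 kcal/mol lower. One caution remains: electronic energies hold no zero-point energy, and a hydrogen moves in this step.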